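`[CH:4]#[CH:2].C[B:5](Br)[Br:1]`

Notes to self on this step, starting with what is drawn. B5 carries a methyl group and two bromines, Br1 among them. Each alkyne carbon, C4 and C2, carries one hydrogen, so the two ends of the triple bond look alike apart from their labels. The whole step: `[CH:4]#[CH:2].C[B:5](Br)[Br:1]>>C[B:5](Br)/[CH:4]=[CH:2]\[Br:1]`. The step drawn here, read from left to right, is a haloboration of an alkyne, boron and the halogen adding to one side over four centres. Two bonds form and one breaks: C4-B5 forms, C2-Br1 forms, B5-Br1 breaks. Br1 starts on B5 and ends on C2.

Now what one would expect from these structures, before any number. The forecaster reasoned that the empty orbital on B5 would pull on the pi cloud of the alkyne. It reasoned that B5 would slide onto C4 to build that bond up. Br1 would cross to C2 only once the C4-B5 bond was substantially made. The forecaster concluded that C4-B5 would change before B5-Br1. That sequence should give a path in two stages through a single saddle point. The forecaster expected a central transition state. The methyl group on B5 was thought to temper the pull of boron and to raise the barrier somewhat.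

Now the path, from the reactant end toward the product end. Unless something else is named, an energy here is an electronic energy at B3LYP-D3(BJ)/def2-SVP in the gas phase, and a barrier is counted from the complex of the two partners. By bond order is meant the Wiberg bond order in the IAO basis. The atoms to watch are C4, B5, C2 and Br1: 25% into the stretch of the path in which the bonds change, the electronic energy at B3LYP-D3(BJ)/def2-SVP in the gas phase stands at 15.6 kcal/mol above the complex of the two partners; C4-B5 is 1.78 Å long (bond order 0.55), C2-Br1 is 2.70 Å long (0.14), B5-Br1 is 2.09 Å long (0.85).

Where does the transition state lie? The transition state lies at 27% of the stretch of the path in which the bonds change. The blind forecast that the transition state would be central does not hold: judged by how far the bond changes have come at the transition state, 36% on average (under 40% early, over 60% late), the transition state is early; the per cent of the stretch says where it lies on the way, which is another measure. And how do the bonds stand against each other at that saddle point? C4-B5 is further along than C2-Br1 at the transition state, and at the transition state, C4-B5 is further along than B5-Br1.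

How high is the saddle point? The climb comes out as a barrier of 17.6 kcal/mol in electronic energy above the complex of the two partners at ωB97M-V/def2-TZVP//B3LYP-D3(BJ)/def2-SVP in the gas phase. The path's own energies carry a barrier of 15.8 kcal/mol in electronic energy above the complex of the two partners at B3LYP-D3(BJ)/def2-SVP in the gas phase. The blind forecast of 18.0 kcal/mol for the barrier in electronic energy above the complex of the two partners at B3LYP-D3(BJ)/def2-SVP in the gas phase came out 2.2 kcal/mol too high.

Do the bonds change together or one after the other? Along the path C2-Br1 and B5-Br1 change together. The blind forecast that C4-B5 would change before B5-Br1 along the path has the numbers leaning in its favour: they put C4-B5 ahead, though not by enough on every measure for a firm call. On the shape of the path, the forecast that the path would run in two stages does not hold: the path runs in one stage.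

Then C2-Br1 and B5-Br1 are the bonds to look at: 50% into the stretch of the path in which the bonds change, the electronic energy at B3LYP-D3(BJ)/def2-SVP in the gas phase stands at 0.1 kcal/mol below the complex of the two partners; C4-B5 is 1.58 Å long (bond order 0.91), C2-Br1 is 2.17 Å long (0.83), B5-Br1 is 2.39 Å long (0.42).

The point at 50% of that stretch is not the path's end: its energy stands 22.2 kcal/mol above the minimum at the product end of the path. The calculation gives a reaction energy in electronic energy between the minima at the two ends of the path at B3LYP-D3(BJ)/def2-SVP in the gas phase that comes to -22.3 kcal/mol.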